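Which groups sit on the reacting atoms of `[H]/N=C(\N)[N@@H+:4]([O-:3])[CH3:2]>>[H]/N=C(\N)[NH:4][O:3][CH3:2]`? Nitrogen N4 carries the methyl group, whose carbon is C2, and the oxygen O3.

The bonds that change in this step: a carbon-oxygen bond forms and a carbon-nitrogen bond breaks; the members of its class, steps that start from one molecule, drawn from a public data set and recomputed here, share this pattern. Of a structure only the changing bonds, and which of them have an atom in common, decide on membership; 10 non-hydrogen atoms is the largest member's size.

What else stands on N4? It bears one hydrogen and a bond to a carbon outside the reacting atoms. That carbon holds an amino group and, through a double bond, an imino nitrogen, which gives it three nitrogen neighbours.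

How are the charges drawn? N4 has four neighbours and a positive formal charge; O3 has one neighbour and a negative formal charge. The two charges stand on adjacent atoms of one neutral molecule.

Which atom do the two changing bonds share? They share C2, whose only neighbour other than hydrogen in the reactant is N4. C2-N4 breaks and C2-O3 forms in the same step.

What is new in the product, `[H]/N=C(\N)[NH:4][O:3][CH3:2]`? The new bond is C2-O3, which makes O3 the oxygen of a methoxy group on N4. N4 now has three neighbours, and no formal charge remains on N4 or O3.

Electronic energies in the gas phase, barriers from the minimum at the reactant end of the path; both levels on geometries from B3LYP-D3(BJ)/def2-SVP.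

63.7 kcal/mol at M06-2X/def2-TZVP, 61.5 kcal/mol at ωB97M-V/def2-TZVP: this step's barrier moves by -2.2 kcal/mol between the two. For that change the class's median is -2.1 kcal/mol over 145 steps computed alike; eight of ten lie between -3.2 kcal/mol and +0.1 kcal/mol; this step lies inside that span. The class's median move, -2.1 kcal/mol, is smaller than the allowance, so it is the allowance that counts; the barrier at ωB97M-V/def2-TZVP of a next step computed alike is estimated by its barrier at M06-2X/def2-TZVP with the class's median added, give or take 2.2 kcal/mol: in the class itself that held for eight of ten or more of the steps. On this step itself the barrier at M06-2X/def2-TZVP lies 2.2 kcal/mol from the one at ωB97M-V/def2-TZVP; the median added brings it to 61.6 kcal/mol, 0.1 kcal/mol away: within the allowance. The 145 steps counted include this step.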